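`C[C:6]#[CH:3].COC(=O)C[S:2][OH:5]`

Two bonds to make, C3-H5 and C6-S2, and one to break, O5-H5, all in `C[C:6]#[CH:3].COC(=O)C[S:2][OH:5]>>COC(=O)C[S@@:2]([C:6](C)=[CH2:3])=[O:5]`. The step drawn here, read from left to right, is a syn addition of a sulfenic acid to an alkyne over five centres, giving the vinyl sulfoxide.

Left side first. In the alkyne `[CH:3]#[C:6]C`, C3 is the terminal carbon and holds one hydrogen, C6 is the inner carbon and holds the methyl group, and C3 and C6 are joined by a triple bond. The sulfenic acid `COC(=O)C[S:2][OH:5]` has S2 bonded to O5 and to a methylene carbon, and that methylene carbon carries the methyl ester group. H5 is the hydrogen on O5.

Now the right side, `[CH2:3]=[C:6](C)[S@@:2](=[O:5])CC(=O)OC`. S2 is bonded to C6, O5 is still on S2 and is drawn doubly bonded to it, the former H5 is on C3, and C3 and C6 are joined by a double bond. C6 keeps its methyl group, and C3 now holds two hydrogens. S2 goes from two bonded neighbours to three: C6, O5 and the methylene carbon. So H5 has to pass from O5 to C3, and S2 has to take up C6. The five centres are S2, O5, H5, C3 and C6. The methylene carbon and the ester group are drawn alike on both sides, no ring appears in any of the three structures, and the one product holds every atom of both partners.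

Bookkeeping before any numbers: the setting, unless another is named: electronic energy, B3LYP-D3(BJ)/def2-SVP, the gas phase, with a barrier measured from the complex of the two partners. Also, the bond orders are of Wiberg's kind, in the IAO basis and the charges are IAO charges.

The atoms to watch are H5, with its partners O5 and C3, and the pair C6 and S2. Once 1% of the stretch of the path in which the bonds change lies behind, the electronic energy at B3LYP-D3(BJ)/def2-SVP in the gas phase has come to 6.7 kcal/mol above the complex of the two partners; C3-H5 measures 1.84 Å (bond order 0.08), C6-S2 measures 2.80 Å (0.06), O5-H5 measures 0.99 Å (0.78).

How high is the barrier for this step? The calculation finds a barrier of 17.5 kcal/mol above the complex of the two partners, in electronic energy at B3LYP-D3(BJ)/def2-SVP in the gas phase. Beside it stands a barrier of 21.9 kcal/mol above the complex of the two partners, in electronic energy at ωB97M-V/def2-TZVP//B3LYP-D3(BJ)/def2-SVP in the gas phase.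

Where does the transition state lie? The transition state lies at 43% of the stretch of the path in which the bonds change.

How far have the three bonds come there? Early or late is judged here by the bond orders: on average the three forming and breaking bonds have come 42% of their way at the transition state (early under 40%, late over 60%), which makes it central; the place on the way, in per cent of the stretch, is a second measure.

Do O5-H5 and C3-H5 change together or one after the other? Along the path O5-H5 and C3-H5 change together.

Where does C6-S2 reach half of its change? C6-S2 reaches half of its change at 48% of the stretch of the path in which the bonds change. Along the path the bonds change in one stage.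

Next stop: H5 with O5 and C3 again, and the pair C6 and S2. Once 77% of the stretch of the path in which the bonds change lies behind, the electronic energy at B3LYP-D3(BJ)/def2-SVP in the gas phase has come to 0.5 kcal/mol above the complex of the two partners; C3-H5 measures 1.11 Å (bond order 0.85), C6-S2 measures 2.20 Å (0.66), O5-H5 measures 1.80 Å (0.08).

The point at 77% of that stretch is not the path's end: its energy stands 15.7 kcal/mol above the minimum at the product end of the path. The calculation gives a reaction energy that comes to -15.2 kcal/mol between the minima at the two ends of the path, in electronic energy at B3LYP-D3(BJ)/def2-SVP in the gas phase.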